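Which bonds change in the step drawn here, and where does the step stand in its class? In `COC(=O)C[CH-:4][N+:2](C)(C)[CH2:1][CH3:7]>>[CH2:7]=[CH2:1].COC(=O)C[CH2:4][N:2](C)C`, the carbon C4 carries one hydrogen and a formal negative charge, and a single methylene links it to the carbonyl carbon of a methyl ester group. Its neighbour N2 carries a formal positive charge and bears two methyl groups besides C4 and C1. As drawn, from left to right, this step is an alpha',beta elimination of a free ammonium ylide over five centres, the ylide carbon taking the beta hydrogen, giving an alkene and a tertiary amine. The reactant `[CH3:7][CH2:1][N+:2](C)(C)[CH-:4]CC(=O)OC` is one neutral molecule with its two formal charges on adjacent atoms. The ethyl group on N2 consists of the methylene carbon C1 and the methyl carbon C7, and H7 is one of the three hydrogens on C7. The product side holds two separate molecules, neither with a formal charge. The alkene `[CH2:7]=[CH2:1]` consists of the two methylene ends C7 and C1. The tertiary amine `COC(=O)C[CH2:4][N:2](C)C` has N2 bonded to two methyl groups and C4, and C4 is a methylene carbon with the former H7 as one of its two hydrogens. H7-C4 is the new bond on the product side. H7-C7 breaks, and C1-N2 breaks. C7-C1 rises to a double bond. All energies are electronic energies in the gas phase; both levels are run on one set of geometries, from B3LYP-D3(BJ)/def2-SVP; reaction energies are differences between the separate, relaxed molecules of the two sides. For this step the calculation gives a reaction energy of -33.0 kcal/mol at B3LYP-D3(BJ)/def2-SVP and of -36.1 kcal/mol at B3LYP-D3(BJ)/def2-TZVP; that is a shift of -3.1 kcal/mol. For this class (35 counted steps), the same change of level shifts the reaction energy by -2.2 kcal/mol in the median, by -3.3 kcal/mol to -1.0 kcal/mol in eight of ten; this step, one of those counted, lies inside that span. For a further step of this class, take 2.2 kcal/mol off its reaction energy at B3LYP-D3(BJ)/def2-SVP to estimate the one at B3LYP-D3(BJ)/def2-TZVP, allowing 1.2 kcal/mol, as far as that span reaches from the median; it is the shift's spread that the margin measures: how near either level comes to the true value is another matter; a margin of more than half the median (1.2 kcal/mol on 2.2 kcal/mol) leaves the sign of the shift settled in eight cases of ten and its size open between -3.3 kcal/mol and -1.0 kcal/mol: what carries over is which way, not how far. For this step the rule yields -33.0 kcal/mol less 2.2 kcal/mol, that is -35.2 kcal/mol; the calculation at B3LYP-D3(BJ)/def2-TZVP has -36.1 kcal/mol; the difference, 0.9 kcal/mol, is inside the margin; taken over unchanged, the value at B3LYP-D3(BJ)/def2-SVP would lie 3.1 kcal/mol from the one at B3LYP-D3(BJ)/def2-TZVP.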